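Fork notes, cyclopropyl nitrile oxide plus propyne. Start with what is drawn. In `C1CC1[C:5]#[N+:4][O-:7]` the cyclopropyl group sits on C5, C5 is joined to N4 by a triple bond, and N4 carries O7, with the formal plus on N4 and the formal minus on O7. In `C[C:9]#[CH:1]` the triple bond runs between C9 and C1; C9 bears the methyl group and C1 bears a bare hydrogen. Each molecule therefore brings one substituted reacting atom, C5 and C9, and one unsubstituted reacting atom, O7 and C1. Two pairings are possible, and each closes a five-membered ring by making two new bonds.

The path called substituted carbon at carbon is `C1CC1[C:5]#[N+:4][O-:7].C[C:9]#[CH:1]>>C[c:9]1[c:5](C2CC2)[n:4][o:7][cH:1]1`. Here C5-C9 forms and O7-C1 forms, giving `C[c:9]1[cH:1][o:7][n:4][c:5]1C1CC1`, with the cyclopropyl and methyl groups on neighbouring ring carbons and O7 attached to C1.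

The path called substituted carbon at oxygen is `C1CC1[C:5]#[N+:4][O-:7].C[C:9]#[CH:1]>>C[c:9]1[o:7][n:4][c:5](C2CC2)[cH:1]1`. Here C5-C1 forms and O7-C9 forms, giving `C[c:9]1[cH:1][c:5](C2CC2)[n:4][o:7]1`. The methyl-bearing C9 now sits on O7, and C1 with its hydrogen stands between C9 and C5. Both rings hold the same five atoms, C5, N4, O7, C1 and C9, and they differ in which alkyne carbon ends up on O7.

Which pairing has the lower barrier? The forecaster reasoned that O7 would prefer the less substituted alkyne carbon, C1. It judged, probably mistakenly, that O7 on C9 would be an electronically mismatched pairing; in the usual picture this is the matched one, joining the more nucleophilic alkyne carbon, C1, to the electrophilic C5. The forecaster expected that the substituted carbon at carbon path would have the lower barrier. It reasoned that a weakly polarizing methyl group would keep the gap small.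

Energies are given in electronic energy at ωB97M-V/def2-TZVP//B3LYP-D3(BJ)/def2-SVP in the gas phase and a barrier is counted from the separated molecules, unless something else is named. On the ordering of the two paths, the blind forecast that the substituted carbon at carbon path would have the lower barrier does not hold: the barrier in electronic energy above the separated molecules at ωB97M-V/def2-TZVP//B3LYP-D3(BJ)/def2-SVP in the gas phase on the substituted carbon at oxygen path, 14.0 kcal/mol, is lower than that on the substituted carbon at carbon path, 16.3 kcal/mol. The blind forecast of 2.0 kcal/mol for the gap by which the substituted carbon at carbon path would lie below the other, both barriers taken in electronic energy above the separated molecules at ωB97M-V/def2-TZVP//B3LYP-D3(BJ)/def2-SVP in the gas phase, came out 4.3 kcal/mol too large.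

Side by side, the barrier in electronic energy above the separated molecules at ωB97M-V/def2-TZVP//B3LYP-D3(BJ)/def2-SVP in the gas phase of the substituted carbon at carbon path lies 2.3 kcal/mol above that of the substituted carbon at oxygen path. The substituted carbon at oxygen path is favoured over the substituted carbon at carbon path, of the paths computed.

Now the two ring products. For these, the reaction energy in electronic energy between the separate, relaxed molecules of the two sides at ωB97M-V/def2-TZVP//B3LYP-D3(BJ)/def2-SVP in the gas phase on the substituted carbon at carbon path, -82.1 kcal/mol, is higher than that on the substituted carbon at oxygen path, -85.4 kcal/mol.

Next come the transition states, where the reacting atoms form a ring of five atoms on both paths. By bond order is meant the Wiberg bond order in the IAO basis, by charge the IAO charge, at B3LYP-D3(BJ)/def2-SVP. How far along are they? Here the transition state is early in both paths, and the two paths are about the same in the mean share of their change in bond order that the two forming bonds have made and the charge on C5, all at the transition state.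

Synchronicity is where the two paths part. The synchronicity at the transition state of the substituted carbon at carbon path, 0.91, is larger than that at the transition state of the substituted carbon at oxygen path, 0.82. Looking at the two forming bonds there, C5-C9 and O7-C1 are about equally far along at the transition state of the substituted carbon at carbon path.

Then the atoms taking part in the new bonds, one path at a time. The substituted carbon at carbon path shows -0.32 e on O7 at the transition state of the substituted carbon at carbon path, -0.06 e on C9 and -0.19 e on C1. The substituted carbon at oxygen path has -0.34 e on O7 at the transition state of the substituted carbon at oxygen path, -0.27 e on C1 and 0.02 e on C9.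

For comparison, the barrier in electronic energy above the separated molecules at B3LYP-D3(BJ)/def2-SVP in the gas phase on the substituted carbon at oxygen path, 10.1 kcal/mol, is lower than that on the substituted carbon at carbon path, 12.3 kcal/mol.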